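Let us start with what the forecaster could see, and what not. It had the two drawn structures, `CC[N:9]1[CH2:2][C@H]1C` and `CC[NH+]1[CH-][C@H]1C`, the list of bonds that change, the level and the medium. It had no number from the calculation.

We can read the same drawing here on the board. The ring has three atoms: N9, C2 and the carbon that carries the methyl group. N9 also carries an ethyl group. H2 sits on C2 in the reactant and on N9 in the product. So C2-H2 breaks and N9-H2 forms, and the ring bonds stay as drawn. In the product N9 has a formal positive charge and C2 a formal negative one, side by side. The reacting atoms C2, H2 and N9 themselves make a ring of three atoms at the transition state.

Now the reasoning. The forecaster pictured H2 bridging C2 and N9 while these two remain bonded to each other. It reasoned that this bridge would force an acute angle at H2 and that the overlap to both partners would be poor. The forecaster judged the carbanion in the product to be a poor one, and it expected no screening of the separated charges in the given medium. From this it expected a product high above the reactant and a costly climb. The forecaster argued that the transition state should then look like the product. It therefore expected the bond from carbon to H2 to be well stretched and the bond from nitrogen to H2 to be close to its final length.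

We turn to the geometry. The reactant end has C2-H2 at 1.10 Å at the reactant end of the path, and the far end has N9-H2 at 1.02 Å at the product end of the path. Between them the calculation gives a saddle point with lengths of 1.15 Å for N9-H2 and 1.41 Å for C2-H2 at the transition state. It carries a single imaginary frequency of 1085i cm-1, and the path has a single stage.

How far have the two bonds changed there? A word on terms: by bond order is meant the Wiberg bond order in the IAO basis, by charge the IAO charge, at B3LYP-D3(BJ)/def2-SVP. The calculation gives N9-H2 with a bond order of 0.54 at the transition state and C2-H2 with a bond order of 0.36. On the whole, the two forming and breaking bonds have made 62% of their change in bond order on average. For the charge on the carbon we have -0.18 e on C2 at the reactant end of the path and then -0.38 e on C2 at the transition state.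

Now we need energies, and a convention for them: the level is ωB97M-V/def2-TZVP//B3LYP-D3(BJ)/def2-SVP in the gas phase and the energies are given in electronic energy, unless something else is named; a barrier is counted from the minimum at the reactant end of the path. The calculation gives a reaction energy of 49.8 kcal/mol in electronic energy between the minima at the two ends of the path at ωB97M-V/def2-TZVP//B3LYP-D3(BJ)/def2-SVP in the gas phase. For the climb it gives a barrier of 66.4 kcal/mol in electronic energy above the minimum at the reactant end of the path at ωB97M-V/def2-TZVP//B3LYP-D3(BJ)/def2-SVP in the gas phase.

We go through the guesses one by one. On the look of the saddle point, the blind forecast that the transition state would be late holds: the transition state is late. On the bond to nitrogen, the blind forecast of 1.28 Å for N9-H2 at the transition state came out 0.13 Å too long, which counts as a hit. On the bond to carbon, the forecast of 1.42 Å for C2-H2 came out 0.01 Å too long, which counts as a hit. On the energy, the blind forecast of 62.0 kcal/mol for the barrier in electronic energy above the minimum at the reactant end of the path at ωB97M-V/def2-TZVP//B3LYP-D3(BJ)/def2-SVP in the gas phase came out 4.4 kcal/mol too low.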